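`Cc1ccc(/[CH:4]=[CH:6]/[CH2:1][B:5]2OCCO2)cc1`

A: Start with what hangs on the reacting atoms. C1 is a methylene carbon and carries B5. C6 is the next carbon along the chain, with one hydrogen, and C4 beyond it carries one hydrogen and the para-methylphenyl ring. C6 and C4 share the drawn double bond. The methyl group on the benzene ring stands para to C4 and takes no part in the drawn change.

B: And the boron?

A: It stands in a ring of five atoms, with two oxygens and two carbons beside the boron. Each oxygen is bonded to the boron.

B: Write out the step.

A: `Cc1ccc(/[CH:4]=[CH:6]/[CH2:1][B:5]2OCCO2)cc1>>Cc1ccc([C@H:4]([CH:6]=[CH2:1])[B:5]2OCCO2)cc1`

B: So B5 changes carbon.

A: Yes. B5-C4 forms and B5-C1 breaks. C1-C6 rises to a double bond and C6-C4 drops to a single bond. In the drawn product C4 carries B5, the para-methylphenyl ring, one hydrogen and C6, and C6 with C1 makes a vinyl group. As drawn, from left to right, this step is a 1,3-borotropic shift of an allylboron compound.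

B: C1 and C4 are joined through C6, so B5 moves between two carbons that are not bonded to each other. Before any figures, what are we counting?

A: Unless something else is named, an energy here is an electronic energy at B3LYP-D3(BJ)/def2-SVP in the gas phase, and a barrier is counted from the minimum at the reactant end of the path. By bond order is meant the Wiberg bond order in the IAO basis.

B: Take the climb. How long are B5-C4 and B5-C1 on the way up, and how high is the energy there?

A: Watch B5 in the calculation: at 23% of the stretch of the path in which the bonds change the electronic energy at B3LYP-D3(BJ)/def2-SVP in the gas phase is 28.2 kcal/mol above the minimum at the reactant end of the path, with B5-C4 at 2.23 Å (bond order 0.18), B5-C1 at 1.61 Å (0.83).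

B: How high is the top of the path?

A: The path carries a barrier of 42.1 kcal/mol in electronic energy above the minimum at the reactant end of the path at B3LYP-D3(BJ)/def2-SVP in the gas phase. Beside it stands a barrier of 40.4 kcal/mol in electronic energy above the minimum at the reactant end of the path at ωB97M-V/def2-TZVP//B3LYP-D3(BJ)/def2-SVP in the gas phase.

B: Where does the transition state lie?

A: The transition state comes at 52% of the stretch of the path in which the bonds change.

B: Is that an early, central or late transition state?

A: Judged by how far the bond changes have come, the transition state is central. Along the path the bonds change in one stage.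

B: On the product side of the top, where do B5-C4 and B5-C1 stand?

A: Look at B5 once more: at 97% of the stretch of the path in which the bonds change the electronic energy at B3LYP-D3(BJ)/def2-SVP in the gas phase is 22.4 kcal/mol above the minimum at the reactant end of the path, with B5-C4 at 1.57 Å (bond order 0.88), B5-C1 at 2.54 Å (0.08). The point at 97% of that stretch is not the path's end: its energy stands 16.3 kcal/mol above the minimum at the product end of the path. The calculation gives a reaction energy of 6.1 kcal/mol in electronic energy between the minima at the two ends of the path at B3LYP-D3(BJ)/def2-SVP in the gas phase.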